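Have a look at today's step with me: `N#CC[C@H]1C[C@@H:4]2[C:5](=O)[O:1][C@H:2]1[CH:8]=[CH:7]2>>O=[C:5]=[O:1].N#CC[C@H]1C[CH:4]=[CH:7][CH:8]=[CH:2]1`. On seeing these structures the forecaster thought of a lactone bridge that should leave a six-membered carbocycle behind.

As drawn, from left to right, this step is a retro-Diels-Alder loss of carbon dioxide from the bicyclic adduct of a 2-pyrone and an alkene.

What can you read off the drawing? The carbonyl carbon C5 is bonded to C4 and to O1, and O1 is bonded to C2, so the lactone bridge spans C4 and C2 of the six-membered ring. That ring also holds the double bond C7-C8, and a side chain ending in the cyano group stands on one of its saturated carbons. Across the step, C4-C5 and C2-O1 break. C4-C7 and C8-C2 each rise to a double bond, C7-C8 drops to a single bond, and O1-C5 rises to a double bond in carbon dioxide.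

What would somebody make of this with no computer at hand? The forecaster reasoned that C2-O1 and C4-C5 should break in one concerted event, though unevenly. It argued that the ester's carbon-oxygen bond would be the more polar and better leaving partner. The forecaster expected that bond to run somewhat ahead, while the carbon-carbon bond to the carbonyl carbon should lag slightly. Both bonds should be stretched well beyond their normal lengths at the transition state, and both should still stop short of full cleavage.

Where on the path should that transition state lie? The forecaster judged the step to be exothermic, and it reasoned that such a step would place the transition state on the reactant side. The forecaster concluded that the transition state would be early. And how high should the barrier be? The forecaster thought that departing carbon dioxide would be a very stable fragment, and it reasoned that this should keep the barrier below that of a hydrocarbon analogue.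

Now let the calculation speak. It locates a transition state with a single imaginary frequency of 534i cm-1. Take the bonds one at a time, and begin with the carbon-carbon bond. The optimised reactant has C4-C5 measuring 1.53 Å at the reactant end of the path. Move up to the saddle point and you find C4-C5 measuring 1.79 Å at the transition state. The forecast of 2.15 Å for C4-C5 came out 0.36 Å too long.

And the carbon-oxygen bond? The same path takes you from C2-O1 measuring 1.45 Å at the reactant end of the path to C2-O1 measuring 2.17 Å at the transition state. The forecast of 2.05 Å for C2-O1 came out 0.12 Å too short, which counts as a hit.

Lengths alone leave open how far each bond has come, and for that you need a scale: the charges are IAO charges and the bond orders are of Wiberg's kind, in the IAO basis, at B3LYP-D3(BJ)/def2-SVP. The saddle point carries a bond order of 0.58 for C4-C5 at the transition state and a bond order of 0.28 for C2-O1. Around the ring and in the leaving fragment you find a bond order of 1.28 for C4-C7, a bond order of 1.45 for C8-C2 and a bond order of 1.51 for O1-C5. Right beside them stands a bond order of 1.43 for C7-C8. Put those on the scale of the whole path: C4-C5 stands at 38% of its change in bond order, and C2-O1 stands at 70% of its change in bond order. On average the two breaking bonds stand at 54% of their change in bond order.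

So what kind of transition state is this? The blind forecast that the transition state would be early does not hold: the transition state is central. As for the course of the bonds, along the path the bonds change in one stage. On the sequence, along the path C2-O1 changes before C4-C5.

What does the imaginary mode itself move? C4-C5 makes up 66% of the stretching of the two breaking bonds in the imaginary mode, and C2-O1 makes up 34% of the stretching of the two breaking bonds in the imaginary mode.

Next, look at the atoms of the leaving fragment, and keep each one beside its own starting value. For the oxygen, the path opens with O1 with a charge of -0.34 e at the reactant end of the path, and the saddle point has O1 with a charge of -0.44 e at the transition state. For its neighbour, the path opens with C5 with a charge of 0.51 e at the reactant end of the path, and the saddle point has C5 with a charge of 0.53 e at the transition state.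

That leaves the energies. Here are the ground rules: the level is ωB97M-V/def2-TZVP//B3LYP-D3(BJ)/def2-SVP in the gas phase, the energies are given in free energy (low modes after Grimme, 1 atm) and a barrier is counted from the reactant at its lowest located minimum, unless something else is named. For the step as a whole the calculation gives a -18.5 kcal/mol reaction energy in free energy (low modes after Grimme, 1 atm) between the separate, relaxed molecules of the two sides at ωB97M-V/def2-TZVP//B3LYP-D3(BJ)/def2-SVP in the gas phase. The climb to the transition state comes out as a barrier that comes to 37.1 kcal/mol in free energy (low modes after Grimme, 1 atm) above the reactant at its lowest located minimum at ωB97M-V/def2-TZVP//B3LYP-D3(BJ)/def2-SVP in the gas phase. The blind forecast of 33.0 kcal/mol for the barrier in free energy (low modes after Grimme, 1 atm) above the reactant at its lowest located minimum at ωB97M-V/def2-TZVP//B3LYP-D3(BJ)/def2-SVP in the gas phase came out 4.1 kcal/mol too low.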